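Let us begin with what is on the board: `COC[C:6](=[CH2:2])[CH2:3][O:4][C:1](OC)=[S:9]>>COC[C:6]([CH2:2][S:9][C:1](OC)=[O:4])=[CH2:3]`. On the left, C1 carries a methoxy group, a double bond to S9 and a single bond to O4. O4 leads to the methylene carbon C3, and C3 is joined to C6. C6 carries a methoxymethyl group and a double bond to the methylene end C2.

As drawn, from left to right, this step is a concerted [3,3] rearrangement of an O-allylic thiono compound to the S-allylic thiolo compound.

Reading the drawing from left to right, S9-C2 forms and O4-C3 breaks. C1-O4 rises to a double bond and S9-C1 drops to a single bond. C3-C6 rises to a double bond and C6-C2 drops to a single bond. The six atoms C1, O4, C3, C6, C2 and S9 make up the ring of the transition state, and its shape is a chair.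

What might we ask of such a step before any calculation? The forecaster reasoned that the methoxy group on C1 would make S9 more nucleophilic toward C2. It reasoned that the same group would stabilise a partial positive charge on C1 and keep the barrier from rising higher. The forecaster judged that gentle heating should be enough for this rearrangement. The forecaster reasoned that the allyl part would contribute almost nothing to the reaction energy. The forecaster argued that a carbonyl should be much stronger than a thiocarbonyl, so the step should run clearly downhill.

Time to put energies on the board. The level is ωB97M-V/def2-TZVP//B3LYP-D3(BJ)/def2-SVP in the gas phase and the energies are given in electronic energy, unless something else is named; a barrier is counted from the reactant at its lowest located minimum. The calculation gives a barrier in electronic energy above the reactant at its lowest located minimum at ωB97M-V/def2-TZVP//B3LYP-D3(BJ)/def2-SVP in the gas phase that comes to 31.7 kcal/mol. The blind forecast of 26.0 kcal/mol for the barrier in electronic energy above the reactant at its lowest located minimum at ωB97M-V/def2-TZVP//B3LYP-D3(BJ)/def2-SVP in the gas phase lies 5.7 kcal/mol under the calculated value.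

Now we walk through the kinds of energy, one column at a time. With the vibrations switched on, we write down a barrier in electronic energy with zero-point energy above the reactant at its lowest located minimum at ωB97M-V/def2-TZVP//B3LYP-D3(BJ)/def2-SVP in the gas phase that comes to 30.2 kcal/mol. The enthalpy of activation is the difference in enthalpy between the saddle point and the reactant, thermal terms included and entropy left out. Our next column holds a barrier in enthalpy above the reactant at its lowest located minimum at ωB97M-V/def2-TZVP//B3LYP-D3(BJ)/def2-SVP in the gas phase that comes to 29.9 kcal/mol. The column after it holds a barrier in free energy (harmonic, 1 atm) above the reactant at its lowest located minimum at ωB97M-V/def2-TZVP//B3LYP-D3(BJ)/def2-SVP in the gas phase that comes to 31.0 kcal/mol. Changing the treatment of the soft vibrations brings us to a barrier in free energy (low modes after Grimme, 1 atm) above the reactant at its lowest located minimum at ωB97M-V/def2-TZVP//B3LYP-D3(BJ)/def2-SVP in the gas phase that comes to 30.8 kcal/mol. Changing the standard state as well, we arrive at a barrier in free energy (low modes after Grimme, 1 M) above the reactant at its lowest located minimum at ωB97M-V/def2-TZVP//B3LYP-D3(BJ)/def2-SVP in the gas phase that comes to 30.8 kcal/mol.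

Next we keep the structures fixed and change the method: the barrier in electronic energy above the reactant at its lowest located minimum in the gas phase, always with the saddle point and the minima on both sides as optimised at B3LYP-D3(BJ)/def2-SVP, comes to 25.3 kcal/mol at B3LYP-D3(BJ)/def2-SVP, 29.0 kcal/mol at PBE0-D3(BJ)/def2-SVP, 32.6 kcal/mol at ωB97X-D/def2-SVP, 32.2 kcal/mol at ωB97X-D/def2-TZVP and 31.7 kcal/mol at ωB97M-V/def2-TZVP. Taking these one at a time, set against B3LYP-D3(BJ)/def2-SVP, PBE0-D3(BJ)/def2-SVP//B3LYP-D3(BJ)/def2-SVP raises the barrier, counted from the reactant at its lowest located minimum, by 3.7 kcal/mol, both in electronic energy in the gas phase. Our next line says that set against B3LYP-D3(BJ)/def2-SVP, ωB97X-D/def2-SVP//B3LYP-D3(BJ)/def2-SVP raises the barrier, counted from the reactant at its lowest located minimum, by 7.3 kcal/mol, both in electronic energy in the gas phase. The line below it says that set against B3LYP-D3(BJ)/def2-SVP, ωB97X-D/def2-TZVP//B3LYP-D3(BJ)/def2-SVP raises the barrier, counted from the reactant at its lowest located minimum, by 6.9 kcal/mol, both in electronic energy in the gas phase.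

Where does the step lead? We write down a reaction energy in electronic energy between the minima at the two ends of the path at ωB97M-V/def2-TZVP//B3LYP-D3(BJ)/def2-SVP in the gas phase that comes to -15.1 kcal/mol. Beside it stands a reaction energy in electronic energy between the minima at the two ends of the path at B3LYP-D3(BJ)/def2-SVP in the gas phase that comes to -13.5 kcal/mol. Our last entry is a reaction energy in electronic energy between the separate, relaxed molecules of the two sides at ωB97M-V/def2-TZVP//B3LYP-D3(BJ)/def2-SVP in the gas phase that comes to -16.8 kcal/mol. The blind forecast of -13.0 kcal/mol for the reaction energy in electronic energy between the separate, relaxed molecules of the two sides at ωB97M-V/def2-TZVP//B3LYP-D3(BJ)/def2-SVP in the gas phase lies 3.8 kcal/mol over the calculated value.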